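The forecaster thought first of a fragmentation joined to a hydrogen shift. What can be read off the structures before any reasoning begins? The reactant `O[C@@:1]12C[O:3][C@@H:7]1C2` has a three-membered carbon ring sharing one edge, C1-C7, with a four-membered ring that holds O3. C1 bears the hydroxyl group, and C7 bears H7 and is bonded to O3. In the product `O[C@@H:1]1C[O+:3]=[C-:7]C1` the shared edge is gone and a five-membered ring remains. C1-C7 breaks, C7-H7 breaks, C1-H7 forms. C7 is drawn with a negative formal charge next to a positive O3.

How did the forecast go from there? The forecaster reasoned that opening the small fused rings would release energy, and that the hydroxyl group could help C1 while the edge opens. It reasoned that a divalent C7 would cost much energy even with support from the lone pair of O3, so the step should run strongly uphill. For such a step the forecaster expected a transition state that looks like the product. C1-C7 should then be largely broken at that point, and H7 should sit as a bridge somewhat closer to C1 than to C7. The forecaster concluded that the climb would be large.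

What has to be known first is where H7 stands at the saddle point. At the outset the optimised structure has C7-H7 measuring 1.09 Å at the reactant end of the path. At the top of the path the geometry shows C1-H7 measuring 1.37 Å at the transition state and C7-H7 measuring 1.40 Å. On the new bond to hydrogen, the forecast of 1.35 Å for C1-H7 came out 0.02 Å too short, which counts as a hit.

How wide has the shared edge opened? It starts with C1-C7 measuring 1.50 Å at the reactant end of the path, and the saddle point has C1-C7 measuring 1.93 Å at the transition state. The forecast of 2.20 Å for C1-C7 came out 0.27 Å too long.

Lengths alone do not tell how much bonding is left, and a second measure is needed. Its definition comes in one line: bond orders are Wiberg bond orders in the IAO basis and charges are IAO charges, at B3LYP-D3(BJ)/def2-SVP. By that measure C1-H7 has made 47% of its change in bond order at the transition state, and C7-H7 has made 52% of its change in bond order. For the ring bond, C1-C7 has made 59% of its change in bond order. Over the whole set, on average the three forming and breaking bonds stand at 52% of their change in bond order. As to the place of the saddle point along the path, the blind forecast that the transition state would be late does not hold: the transition state is central.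

Does C7 take up charge on the way? The calculation finds 0.08 e on C7 at the reactant end of the path and -0.05 e on C7 at the transition state. Its bond to oxygen shows a bond order of 1.08 for C7-O3.

What remains is the height, and a height needs a convention: unless something else is named, an energy here is an electronic energy at ωB97M-V/def2-TZVP on geometries from B3LYP-D3(BJ)/def2-SVP in the gas phase, and a barrier is counted from the minimum at the reactant end of the path. Between the two ends the calculation gives a 4.4 kcal/mol reaction energy in electronic energy between the minima at the two ends of the path at ωB97M-V/def2-TZVP//B3LYP-D3(BJ)/def2-SVP in the gas phase. Does the choice of functional move the climb? One functional yields a barrier in electronic energy above the minimum at the reactant end of the path at M06-2X/def2-TZVP//B3LYP-D3(BJ)/def2-SVP in the gas phase that comes to 58.0 kcal/mol. The level of the geometries itself yields a barrier in electronic energy above the minimum at the reactant end of the path at B3LYP-D3(BJ)/def2-SVP in the gas phase that comes to 56.1 kcal/mol. The reference level yields a barrier in electronic energy above the minimum at the reactant end of the path at ωB97M-V/def2-TZVP//B3LYP-D3(BJ)/def2-SVP in the gas phase that comes to 55.6 kcal/mol. Against that number, the blind forecast of 45.0 kcal/mol for the barrier in electronic energy above the minimum at the reactant end of the path at ωB97M-V/def2-TZVP//B3LYP-D3(BJ)/def2-SVP in the gas phase came out 10.6 kcal/mol too low.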